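The groups on and next to the reacting atoms can be read off the drawn step, `C[N+:8](=[CH2:5])[N-:3]C(=O)C(F)(F)F.C/[CH:6]=[CH:1]\C=O>>C[N:8]1[CH2:5][C@@H:1](C=O)[C@@H:6](C)[N:3]1C(=O)C(F)(F)F`. The step drawn here, read from left to right, is a 1,3-dipolar cycloaddition of an azomethine imine to an alkene. In the dipole, C5 is a methylene end, joined by a double bond to N8, which carries a methyl group and the formal positive charge. N8 is also bonded to N3, which carries the formal negative charge and a trifluoroacetyl group, attached through that group's carbonyl carbon. In the alkene, C1 bears a formyl group and C6 a methyl group, and these two groups stand cis across C1-C6 as drawn. Two bonds form: C5-C1 joins the methylene end to the carbon with the formyl group, and N3-C6 joins the acylated nitrogen to the carbon with the methyl group. C5-N8 drops to a single bond, and C1-C6 drops to a single bond. The product carries neither formal charge, and its five-membered ring consists of N8, C5, C1, C6 and N3. C1 and C6 are stereocentres in the product. The transition state is exo, with the formyl group as the reference group, and s-cis, with the carbonyl oxygen on the same side of its bond to C1 as the double bond C1-C6. Every structure stays as optimised in the gas phase; a solvent model changes the energy alone; the zero of every barrier is the separated molecules; barriers are told in electronic energy, at B3LYP-D3(BJ)/def2-SVP. From a conductor-like polarizable continuum model of acetonitrile to the SMD (solvation model based on density) continuum model of acetonitrile this step's barrier goes from 4.2 kcal/mol to 3.8 kcal/mol: the change of model shifts the barrier by -0.4 kcal/mol. Among the steps counted for the class, 247 in all, the same change of model shifts the barrier by -0.7 kcal/mol in the median, and by -1.2 kcal/mol to -0.4 kcal/mol in eight of ten; this step, itself counted, lies at the upper edge of that span. When a further step of the class is taken up, the class's rule gives that step's barrier in the SMD model of acetonitrile as the one in the conductor-like model of acetonitrile less 0.7 kcal/mol, in most cases within 0.5 kcal/mol, the span's greatest distance from the median; the margin tells how well the one model's barrier can stand in for the other's, nothing on either model's accuracy; at 0.5 kcal/mol the margin is over half of the median's 0.7 kcal/mol: the rule says which way the barrier shifts rather than how far. On the present step 4.2 kcal/mol less 0.7 kcal/mol comes out at 3.5 kcal/mol, and the calculation in the SMD model of acetonitrile has 3.8 kcal/mol, and that leaves 0.3 kcal/mol, inside the margin; without the 0.7 kcal/mol of the rule the gap is 0.4 kcal/mol.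

How often such an estimate holds was counted on some computed cases of the class; for further cases it may hold less often.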